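`COC(=O)[N+:1](=[O:9])[O-:2].COC(=O)[CH:3]=[CH2:4]`

The nitrogen N1 of `COC(=O)[N+:1](=[O:9])[O-:2]` carries a methoxycarbonyl group and the two oxygens O2 and O9. As drawn, N1 bears a formal positive charge, O2 a formal negative charge, and O9 is joined to N1 by a double bond. The partner `[CH2:4]=[CH:3]C(=O)OC` is methyl acrylate. Its alkene joins C3, which bears the methyl ester group and one hydrogen, to C4, a methylene end. The reacting atoms of both molecules appear in the labelled reaction `COC(=O)[N+:1](=[O:9])[O-:2].COC(=O)[CH:3]=[CH2:4]>>COC(=O)[N:1]1[O:9][CH2:4][C@H:3](C(=O)OC)[O:2]1`. Two bonds form, O9-C4 and O2-C3, which tie the methylene end to O9 and the ester-bearing carbon to O2. O9-N1 drops to a single bond, and C4-C3 drops to a single bond as well. The atoms N1, O2, C3, C4 and O9 then make up a ring of five atoms, with one ester group on N1 and the other on C3.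

Both paths make these same bonds, and in each of them O9 ends on C4 and O2 ends on C3. The fork therefore lies in whether the approach is exo or endo. One path is exo and leads to `COC(=O)[C@H]1CON(C(=O)OC)O1`, and the other is endo and leads to `COC(=O)[C@@H]1CON(C(=O)OC)O1`. These two products are mirror images, and the hand drawn is arbitrary, as each path gives both. At each transition state the reacting atoms form a ring of five atoms, and in each transition state a carbonyl group is s-cis to the reacting double bond beside it.

The forecaster reasoned that the barrier would be decided by how the two ester groups sit relative to one another in the forming ring. In the endo arrangement the ester on C3 would point toward the carbamate ester on N1. The forecaster expected little compensating attraction there and two roughly aligned ester dipoles. In the exo arrangement the ester on C3 would point away from the nitrogen substituent into open space. The forecaster expected that the exo path would have the lower barrier. The forecaster thought that exo would gain no strong new interaction and that this would limit the gap between the two barriers.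

The level is ωB97M-V/def2-TZVP//B3LYP-D3(BJ)/def2-SVP in the gas phase and the energies are given in electronic energy, unless something else is named; a barrier is counted from the separated molecules. On the direction of the gap between the two paths: the blind forecast that the exo path would have the lower barrier does not hold: the barrier in electronic energy above the separated molecules at ωB97M-V/def2-TZVP//B3LYP-D3(BJ)/def2-SVP in the gas phase on the endo path, 18.1 kcal/mol, is lower than that on the exo path, 22.8 kcal/mol. The blind forecast of 1.3 kcal/mol for the gap by which the exo path would lie below the other, both barriers taken in electronic energy above the separated molecules at ωB97M-V/def2-TZVP//B3LYP-D3(BJ)/def2-SVP in the gas phase, came out 6.0 kcal/mol too large.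

Between the two saddle points, the barrier in electronic energy above the separated molecules at ωB97M-V/def2-TZVP//B3LYP-D3(BJ)/def2-SVP in the gas phase of the exo path lies 4.7 kcal/mol above that of the endo path. In the ranking of the calculation, the endo path is favoured over the exo path, of the paths computed. The two products are the next thing to compare. The reaction energy in electronic energy between the separate, relaxed molecules of the two sides at ωB97M-V/def2-TZVP//B3LYP-D3(BJ)/def2-SVP in the gas phase on the endo path, -17.8 kcal/mol, and that on the exo path, -17.8 kcal/mol, are about the same.

Attention then moves to the transition states themselves, where O9-C4 and O2-C3 are the forming bonds. Bond orders are Wiberg bond orders in the IAO basis, at B3LYP-D3(BJ)/def2-SVP. On the position of the saddle point along each path, the transition state is central in both paths. Bond by bond, the two paths are about the same in the mean share of their change in bond order that the two forming bonds have made, the share of its change in bond order that O9-C4 has made and the share of its change in bond order that O2-C3 has made, all at the transition state. One quantity does set the two saddle points apart: the synchronicity at the exo transition state, 0.88, is larger than that at the endo transition state, 0.80. A second comparison of barriers comes from the level of the geometries, where the barrier in electronic energy above the separated molecules at B3LYP-D3(BJ)/def2-SVP in the gas phase on the endo path, 11.6 kcal/mol, is lower than that on the exo path, 17.3 kcal/mol.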